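Exam question: follow the reaction `O=[N+]([O-])c1ccc([C:2]#[N+:1][CH2-:9])cc1.CC[C:5]#[CH:6]>>CC[C:5]1=[CH:6][CH2:9][N:1]=[C:2]1c1ccc([N+](=O)[O-])cc1` along its path and state where its transition state lies and how high its barrier is.

Two bonds have to be made, C2-C5 and C9-C6. No bond is drawn as breaking outright; C5-C6 is drawn triple in the alkyne `C#CCC` and double in the product `CCC1=CCN=C1c1ccc([N+](=O)[O-])cc1`, and N1-C2 likewise goes from triple to double.

Now the labels of the other reactant, `O=[N+]([O-])c1ccc([C:2]#[N+:1][CH2-:9])cc1`. C2 carries the benzene ring with its nitro group and is joined to N1, which bears a formal positive charge. N1 is joined in turn to C9, a methylene end with a formal negative charge. The chain C2, N1, C9 therefore offers two carbon ends. In the alkyne, C5 carries the ethyl group and C6 is the terminal carbon with its hydrogen. The labels pair C2 with C5 and C9 with C6, so the new bonds join the two substituted carbons to each other and the methylene carbon to the terminal carbon.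

The ring drawn in the product has five members. Going round it one passes C5, C6, C9, N1 and C2, and C2 is joined back to C5. The ethyl group stands on C5 and the benzene ring on C2.

The step drawn here, read from left to right, is a 1,3-dipolar cycloaddition of a nitrile ylide to an alkyne.

Charges are IAO charges and bond orders are Wiberg bond orders in the IAO basis. What follows is electronic energy at B3LYP-D3(BJ)/def2-SVP in the gas phase, with each barrier counted from the complex of the two partners, wherever nothing else is named.

The pairs to watch are C2 with C5 and C9 with C6. 3% of the way along the stretch of the path in which the bonds change, the electronic energy at B3LYP-D3(BJ)/def2-SVP in the gas phase lies 8.8 kcal/mol above the complex of the two partners; C2-C5 measures 2.65 Å (bond order 0.06), C9-C6 measures 2.77 Å (0.06).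

Where does the transition state lie? The transition state is reached at 27% of the stretch of the path in which the bonds change.

How high is the barrier there? The step faces a barrier of 12.3 kcal/mol at B3LYP-D3(BJ)/def2-SVP in the gas phase, in electronic energy, above the complex of the two partners. Beside it stands a barrier of 14.3 kcal/mol at ωB97M-V/def2-TZVP//B3LYP-D3(BJ)/def2-SVP in the gas phase, in electronic energy, above the complex of the two partners.

How far have C2-C5 and C9-C6 come at the transition state, judged by bond order? The two forming bonds have made 19% of their change in bond order at the transition state, on average: by that measure (under 40% early, over 60% late) it is early; where it lies on the way, in per cent of the stretch, is another measure. Along the path the bonds change in one stage.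

The distances from C2 to C5 and from C9 to C6 are worth reading once more on the far side of the transition state. 74% of the way along the stretch of the path in which the bonds change, the electronic energy at B3LYP-D3(BJ)/def2-SVP in the gas phase lies 29.7 kcal/mol below the complex of the two partners; C2-C5 measures 1.92 Å (bond order 0.78), C9-C6 measures 1.84 Å (0.86). The point at 74% of that stretch is not the path's end: its energy stands 55.0 kcal/mol above the minimum at the product end of the path. The step carries a -84.7 kcal/mol reaction energy at B3LYP-D3(BJ)/def2-SVP in the gas phase, in electronic energy, between the minima at the two ends of the path.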